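`CO[C:4](=[CH2:1])[CH-:3][N+:7]#[C:6]c1cccc([N+](=O)[O-])c1`

The methylene end C1 is joined by a double bond to C4, and C4 carries the methoxy group. Next to C4 stands C3, drawn with the negative charge and bonded to N7. N7 carries the positive charge and a triple bond to C6, and C6 bears a phenyl ring with a nitro group in the meta position. The reaction as drawn is `CO[C:4](=[CH2:1])[CH-:3][N+:7]#[C:6]c1cccc([N+](=O)[O-])c1>>CO[C:4]1=[CH:3][N:7]=[C:6](c2cccc([N+](=O)[O-])c2)[CH2:1]1`. As drawn, from left to right, this step is a 1,5-electrocyclisation of a C-vinyl nitrile ylide. C6-C1 forms in this step, while C3-C4 rises to a double bond, C4-C1 drops to a single bond and C6-N7 drops to a double bond. The product as drawn holds a five-membered ring.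

How high is the climb to the saddle point? And how does that figure read when the kind of energy or the starting point of the count changes? Unless something else is named, an energy here is an electronic energy at ωB97M-V/def2-TZVP on geometries from B3LYP-D3(BJ)/def2-SVP in the gas phase and a barrier is counted from the reactant at its lowest located minimum. On that footing, the calculation finds a barrier of 11.9 kcal/mol in electronic energy above the reactant at its lowest located minimum at ωB97M-V/def2-TZVP//B3LYP-D3(BJ)/def2-SVP in the gas phase.

Zero-point energy is the vibrational energy that a molecule keeps even in its lowest vibrational state. With that term included, the step has a barrier of 11.4 kcal/mol in electronic energy with zero-point energy above the reactant at its lowest located minimum at ωB97M-V/def2-TZVP//B3LYP-D3(BJ)/def2-SVP in the gas phase. Enthalpy comes next, and here the step shows a barrier of 10.9 kcal/mol in enthalpy above the reactant at its lowest located minimum at ωB97M-V/def2-TZVP//B3LYP-D3(BJ)/def2-SVP in the gas phase. Free energy is the next kind to place, and the calculation puts the step at a barrier of 12.5 kcal/mol in free energy (harmonic, 1 atm) above the reactant at its lowest located minimum at ωB97M-V/def2-TZVP//B3LYP-D3(BJ)/def2-SVP in the gas phase. Going from electronic energy to free energy (harmonic, 1 atm) at B3LYP-D3(BJ)/def2-SVP in the gas phase moves the barrier, counted from the reactant at its lowest located minimum, by 0.6 kcal/mol: the two values count as about the same.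

What happens when the low modes are handled differently? Their treatment after Grimme brings a barrier of 12.0 kcal/mol in free energy (low modes after Grimme, 1 atm) above the reactant at its lowest located minimum at ωB97M-V/def2-TZVP//B3LYP-D3(BJ)/def2-SVP in the gas phase. The standard state is the remaining choice among the kinds of energy. With the harmonic treatment, the step stands at a barrier of 12.5 kcal/mol in free energy (harmonic, 1 M) above the reactant at its lowest located minimum at ωB97M-V/def2-TZVP//B3LYP-D3(BJ)/def2-SVP in the gas phase. With the low modes after Grimme, the computed value is a barrier of 12.0 kcal/mol in free energy (low modes after Grimme, 1 M) above the reactant at its lowest located minimum at ωB97M-V/def2-TZVP//B3LYP-D3(BJ)/def2-SVP in the gas phase.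

Where does the count begin? This step starts from one molecule. On this question, the step has a barrier of 11.0 kcal/mol in electronic energy above the minimum at the reactant end of the path at ωB97M-V/def2-TZVP//B3LYP-D3(BJ)/def2-SVP in the gas phase.

Where does the step lead? The step has a -47.0 kcal/mol reaction energy in electronic energy between the minima at the two ends of the path at ωB97M-V/def2-TZVP//B3LYP-D3(BJ)/def2-SVP in the gas phase. The same path shows a -41.6 kcal/mol reaction energy in electronic energy between the minima at the two ends of the path at B3LYP-D3(BJ)/def2-SVP in the gas phase.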